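`Cl[C:6]1=[CH:4]CC[CH:9]=[CH:3]1.N#C[C:1]#[C:8]C#N>>N#C[C:1]1=[C:8](C#N)[C@@H:9]2CC[C@H:4]1[C:6](Cl)=[CH:3]2`

`C[C:6]1=[CH:4]CC[CH:9]=[CH:3]1.N#C[C:1]#[C:8]C#N>>C[C:6]1=[CH:3][C@@H:9]2CC[C@H:4]1[C:1](C#N)=[C:8]2C#N`

As drawn, from left to right, either reaction is a Diels-Alder reaction with an alkyne as the dienophile.

The single change between the two structures lies on C6: the chloro member has a chlorine atom there, the methyl member a methyl group. In each member the ring partner is a cyclohexadiene, a six-membered carbon ring in which the double bonds C4-C6 and C3-C9 are joined through the single bond C6-C3, while two methylene groups link C4 and C9 on the other side. The other partner, the same in both members, is an alkyne whose carbons C1 and C8 each bear a cyano group. In both reactions two bonds form, C4-C1 and C9-C8, and none breaks. C1-C8 drops from a triple to a double bond, C4-C6 and C3-C9 drop to single bonds, and C6-C3 rises to a double bond. The varied group therefore stands on an inner carbon of the diene: C6 forms no new bond to the alkyne and is directly bonded to C4, which does. Each product is a bicycle with C4 and C9 as bridgeheads, linked by three two-carbon bridges: C1-C8 with the two cyano groups, C6-C3 with the chlorine atom or the methyl group, and the two methylene groups.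

Both members' barriers are counted from the separated molecules; which barrier is the lower is said only for gaps over 1.0 kcal/mol; every barrier below is an electronic energy at B3LYP-D3(BJ)/def2-SVP; one set of geometries, from the gas phase, serves both media.

The chloro member comes to a barrier of 9.5 kcal/mol in the gas phase, the methyl member to one of 8.0 kcal/mol; the gap is 1.5 kcal/mol, and the lower barrier is the methyl member's.

In a conductor-like polarizable continuum model of toluene the calculation gives 8.1 kcal/mol for the chloro member and 6.3 kcal/mol for the methyl member: the methyl member has the lower one, by 1.8 kcal/mol.

The change from the gas phase to the conductor-like model of toluene moves the chloro member's barrier by -1.4 kcal/mol and the methyl member's by -1.7 kcal/mol; taken as the methyl member's barrier less the chloro member's, the gap is -1.5 kcal/mol in the gas phase and -1.8 kcal/mol in the conductor-like model of toluene, a move of 0.3 kcal/mol.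

For the 66 pairs counted in this class, which 88 reactions make up, barriers move by 0.6 kcal/mol in the median, gaps by 0.2 kcal/mol, each taken without its sign; in eight of ten pairs the gap moves by 0.4 kcal/mol at most; 43 of the pairs have a gap that is called in the gas phase: in the conductor-like model of toluene the order is kept in 42 of these, turned round in none and too close to call in 1; this pair is one of those counted.

If a further pair of this class is in question, carry the gap over from the gas phase to the conductor-like model of toluene unchanged and allow 0.4 kcal/mol, which covers eight cases of ten; a barrier by itself moves by 0.6 kcal/mol in the median, at least twice as far as a gap (0.2 kcal/mol); how true the continuum model is lies outside these numbers.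

The gap of this pair moves by 0.3 kcal/mol, which lies within the 0.4 kcal/mol of eight in ten; the pair's order holds: the methyl member has the lower barrier in the gas phase and in the conductor-like model of toluene.

How often such an estimate holds was counted on some computed cases of the class; for further cases it may hold less often.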